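The bonds to be made and broken are read from the reaction as drawn, `CC(C)C[C@H:9](C)[C:3](=O)[CH:1]=[N+:4]=[N-:2]>>CC(C)C[C@H:9](C)[CH:1]=[C:3]=O.[N:4]#[N:2]`: C9-C1 forms, while C9-C3 and C1-N4 break. In the reactant, a diazo ketone, C3 is the carbonyl carbon, bonded to its oxygen, to C9 and to C1. C1 carries one hydrogen and the diazo group, in which N4 bears the formal positive charge and N2 the formal negative charge. C9 is the stereocentre of the chain: it holds one hydrogen, a methyl group, an isobutyl group and C3. None of these three substituents is touched by the reaction; C9 shifts with all of them from C3 to C1. The carbon sequence therefore changes from C9, C3, C1 to C9, C1, C3. The C1-N4 bond breaks, and N4 and N2 leave as neutral dinitrogen, so N4-N2 is drawn double in the reactant and triple in the product. C3-C1 rises to a double bond. C3 stays double-bonded to its oxygen and then holds two double bonds, the cumulated arrangement of a ketene. C1 ends with three neighbours once more: its hydrogen, C3 and C9. The structures draw C9 with the same sense of chirality on both sides, C1 taking the place of C3. The product side carries no formal charge, as the ketene and dinitrogen are both drawn neutral. All five bond changes belong to the same step, with one saddle point between the diazo ketone and the products. What the structures leave open is the height of that saddle point.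

Each number in a solvent rests on single points at the gas-phase geometries, in electronic energy at B3LYP-D3(BJ)/def2-SVP, and is set against the gas phase; the barrier is counted from the minimum at the reactant end of the path; up to 0.5 kcal/mol counts as about the same. The calculation assigns the step a barrier of 42.2 kcal/mol in the gas phase. For acetonitrile, the conductor-like model lowers the barrier by 0.5 kcal/mol; SMD leaves it unchanged to the tenth of a kcal/mol: both count as about the same as in the gas phase. For toluene, the conductor-like model lowers the barrier by 0.3 kcal/mol; SMD raises it by 0.7 kcal/mol: the first counts as about the same as in the gas phase. Between the two solvents in the conductor-like model the barrier differs by 0.2 kcal/mol, which counts as about the same. By charge is meant the IAO charge. As drawn, the labelled atoms are the stereocentre C9, the carbonyl carbon C3, the diazo carbon C1, and N4 and N2 of the diazo group; at them C9-C1 forms, C9-C3 and C1-N4 break, C3-C1 rises to a double bond and N4-N2 gains triple-bond character. At the transition state the labelled atoms bear 0.39 e less charge, signs aside, than at the reactant end of the path. In every 100 of the 7,221 steps computed alike whose labelled atoms bear over 0.10 e less charge, signs aside, at the transition state, acetonitrile in the conductor-like model lowers the barrier in 31, raises it in 32 and leaves it about the same in 37: this step belongs to the 37 with about the same barrier; in SMD acetonitrile leaves this step's barrier about the same. This step's gas-phase barrier is better taken from ωB97M-V/def2-TZVP, which on the same geometries gives 33.9 kcal/mol.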